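Which bonds have to be made and broken in `C1CC1[C:1]#[N+:7][O-:3].CC[C:8](C)=[CH2:4]>>CC[C@@:8]1(C)[C:1](C2CC2)=[N:7][O:3][CH2:4]1`? C1-C8 and O3-C4 form, and these are the two new bonds. No bond breaks outright. C1-N7 drops to a double bond, and C8-C4 drops to a single bond. O3-N7 is drawn as a single bond on both sides of the arrow.

What do the two partners bring to these bonds? `[O-:3][N+:7]#[C:1]C1CC1` is a nitrile oxide: C1 carries a cyclopropyl group and is joined by a triple bond to N7, which bears a formal positive charge, and O3, bonded to N7, bears a formal negative charge. `[CH2:4]=[C:8](C)CC` is an alkene with a double bond between C8 and C4. C4 is a methylene end, and C8 carries one methyl group and one ethyl group.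

Which end meets which? The product is `CC[C@:8]1(C)[CH2:4][O:3][N:7]=[C:1]1C1CC1`, and it holds a five-membered ring made of C8, C1, N7, O3 and C4. C1 is bonded to C8 and O3 is bonded to C4, so the carbon end of the nitrile oxide meets the alkene carbon with the two alkyl groups, and the oxygen end meets the methylene end. The three-membered ring of the cyclopropyl group comes through unchanged on C1, and C8 is a stereocentre in the product as drawn.

How many saddle points lie on the way? The calculation treats this as one step, with one saddle point between the complex of the two partners and the product. At that saddle point the reacting atoms form a ring of five atoms: C1, N7, O3, C4 and C8.

How high is that saddle point?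

Energies are electronic, at B3LYP-D3(BJ)/def2-SVP; the barrier is counted from the complex of the two partners; each number in a solvent rests on single points at the gas-phase geometries and is set against the gas phase; 0.5 kcal/mol or less counts as about the same. For this step the calculation gives a barrier of 19.6 kcal/mol in the gas phase.

The conductor-like model raises the barrier by 0.5 kcal/mol in acetonitrile and raises it by 0.2 kcal/mol in toluene: both count as about the same as in the gas phase. SMD raises the barrier by 0.5 kcal/mol in acetonitrile and raises it by 0.5 kcal/mol in toluene: both count as about the same as in the gas phase. The conductor-like model and SMD lie within 0.5 kcal/mol of each other in the barrier, for each solvent.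

By charge is meant the IAO charge. The labelled atoms are C1, N7 and O3 of the nitrile oxide and the alkene carbons C8 and C4, where C1-C8 and O3-C4 form, C1-N7 drops to a double bond and C8-C4 drops to a single bond. Signs aside, the labelled atoms bear 0.28 e less charge at the transition state than at the reactant end of the path. Take 100 steps computed alike whose labelled atoms bear over 0.10 e less charge, signs aside, at the transition state: acetonitrile in the conductor-like model lowers the barrier in 31 of them, leaves it about the same in 38 and raises it in 31; this step is among the 38 with about the same barrier; in SMD acetonitrile leaves this step's barrier about the same.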